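Let's start with the bonds in `O=C[C:3]1=[CH:4][CH2:1][N:9]=[N:8][CH2:5]1>>O=C[C:3]([CH:4]=[CH2:1])=[CH2:5].[N:9]#[N:8]`: C1-N9 and C5-N8 are the two that break, and no bond forms between atoms that were apart.

The step drawn here, read from left to right, is a retro-Diels-Alder loss of dinitrogen from a 3,6-dihydropyridazine to a diene.

What do you have on the left? You have `O=C[C:3]1=[CH:4][CH2:1][N:9]=[N:8][CH2:5]1`, a six-membered ring, and I want you to walk round it with me: C3, C4, C1, N9, N8, C5, and back to C3. C3 and C4 share the carbon-carbon double bond of the ring. N8 and N9 share the nitrogen-nitrogen double bond. Between these two units stand two methylene carbons: C1 links C4 to N9, and C5 links C3 to N8.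

What do you have on the right? Two molecules: the diene `[CH2:1]=[CH:4][C:3](=[CH2:5])C=O` and dinitrogen `N#N`. Its chain runs C1, C4, C3, C5, with C1 and C5 as its two methylene ends.

What happens to the other bonds among the reacting atoms? Take them one at a time. C1-C4 rises to a double bond. C3-C5 rises to a double bond. C4-C3 drops to a single bond. N8-N9 goes from the double bond of the ring to the triple bond of dinitrogen, and that molecule leaves with no carbon attached.

Now, what does each reacting atom carry? C1 has two hydrogens, and so does C5. C4 has one hydrogen. C3 has none: it carries the formyl group, the one substituent on the ring, and that group stays on C3 in the diene. N8 and N9 carry no hydrogen and no group.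

Where does the formyl group stand relative to the two breaking bonds? Count along the ring. C5 is bonded directly to C3, so the formyl group sits next to the carbon of C5-N8. C1 reaches C3 through C4, so one further atom separates the formyl-bearing carbon from the carbon of C1-N9.

How far a bond has come means the share that it has made of its change in Wiberg bond order between the path's two ends; energies are electronic, at B3LYP-D3(BJ)/def2-SVP, in the gas phase, counted from the minimum at the reactant end of the path.

This step's barrier is 8.9 kcal/mol and its reaction energy -27.2 kcal/mol.

The saddle point has C1-N9 at 1.97 Å (bond order 0.50) and C5-N8 at 1.71 Å (bond order 0.68).

There the two breaking bonds have come 38% of their way on the mean; in its class, 274 steps computed alike, the median is 38% and eight of ten lie between 35% and 41%: this step lies inside that span.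

Of these steps the half with a reaction energy of -31.5 kcal/mol or under has its saddle points at a median of 38%, the other half at 39%: within a point of each other: in this class the two halves do not part; this step is of the less downhill half.

The 87 classes computed alike, cut in three by their median reaction energies: in the most downhill third (-107.9 kcal/mol to -31.5 kcal/mol) the classes' saddle points lie at a median of 27%, in the middle third at 39%, in the third at the uphill end (-9.5 kcal/mol to +39.7 kcal/mol) at 51%; this step's class, at -31.5 kcal/mol, is of the first third; for related steps textbooks know this direction, the more downhill the earlier the saddle point, as the Hammond postulate.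

Within 3 points of the median of this step's class: there lie eight of ten or more of its steps, and so much a next step of the class has to allow for.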